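The bonds to make and break can be read from `C[S@+:1]([CH2-:7])[CH2:2][CH2:6]c1ccc(C#N)cc1>>C[S:1][CH3:7].N#Cc1ccc([CH:6]=[CH2:2])cc1`: H6-C7 forms, while H6-C6 and C2-S1 break. The step drawn here, read from left to right, is an alpha',beta elimination of a free sulfonium ylide over five centres, the ylide carbon taking the beta hydrogen, giving an alkene and a sulfide. The starting molecule is a sulfonium ylide, drawn as a neutral molecule with two formal charges: plus on S1 and minus on C7. S1 is a stereocentre as drawn and carries three carbon groups: a methyl group, the methylene carbon C7, and the methylene carbon C2. C2 links S1 to C6, a further methylene carbon attached directly to a benzene ring. That ring carries a cyano group para to C6. H6 is one of the two hydrogens on C6. The chain from C6 to C7 runs through C2 and S1. One molecule gives two. With H6 on it, C7 is a new methyl group, and S1, neutral and parted from C2, holds two methyl groups in dimethyl sulfide. C6-C2 rises to a double bond, with C2 as a methylene end and C6 bearing one hydrogen and the ring, in a para-cyano styrene. The two barriers told here count from the reactant at its lowest located minimum; in this class one molecule passes through the saddle point; all at B3LYP-D3(BJ)/def2-SVP in the gas phase, the geometries and harmonic frequencies too. The zero-point energy is the vibrational energy left at absolute zero; the saddle point's share less the starting point's is added to the electronic barrier. -2.2 kcal/mol: that is the correction of this step, whose barrier is 8.5 kcal/mol in electronic energy and 6.3 kcal/mol with zero-point energy. 62 steps counted for the class: a median correction of -2.2 kcal/mol, four in five between -2.4 kcal/mol and -1.9 kcal/mol; this step's correction lies inside that range. An estimate for a further step of the class: its electronic barrier with 2.2 kcal/mol taken off, give or take 0.3 kcal/mol; at least four counted steps in five bear that out. 8.5 kcal/mol less 2.2 kcal/mol leaves 6.3 kcal/mol; computed: 6.3 kcal/mol; the gap, 0.0 kcal/mol, lies inside the margin. On the same geometries the more reliable ωB97M-V/def2-TZVP gives this step an electronic barrier of 15.8 kcal/mol.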